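Question: for the oxygen transfer `CO[C:9](C)=[CH2:8].FC(F)(F)[C:3](=[O:4])[O:1][OH:10]>>CO[C@@:9]1(C)[CH2:8][O:10]1.FC(F)(F)[C:3]([OH:4])=[O:1]`, say which bonds change, in what sequence they change along the path, where the transition state lies and how high the barrier is.

Start from the drawn structures. In `CO[C:9](C)=[CH2:8]` the carbon C9 carries a methoxy group and a methyl group, while C8 is an unsubstituted methylene end. In `FC(F)(F)[C:3](=[O:4])[O:1][OH:10]` the carbonyl carbon C3 carries a trifluoromethyl group, the carbonyl oxygen O4 and the peroxide oxygen O1. O1 is joined to the terminal oxygen O10, and O10 carries H10. On the product side O10 sits in a three-membered ring, in `CO[C@@:9]1(C)[CH2:8][O:10]1`, and the former H10 sits on O4 of the acid `[O:1]=[C:3]([OH:4])C(F)(F)F`. The list of changes can be read off directly. C8-O10 forms and C9-O10 forms. O10-O1 breaks and O10-H10 breaks. H10-O4 forms. C8-C9 and C3-O4 drop to single bonds, and C3-O1 rises to a double bond.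

What would one expect from these structures alone? The forecaster reasoned that the methoxy group on C9 feeds electron density into the double bond and so makes the alkene a strong nucleophile toward O10. It reasoned that the trifluoromethyl group makes O10 a stronger electrophile, that it makes the peroxide bond easier to cleave, and that it makes the departing carboxylate a good leaving group. The two effects were expected to push the barrier under that of a plain alkene with a plain peracid. The forecaster judged the reaction strongly exothermic, so the transition state should come early. On sequence, the forecaster pictured the peroxide bond stretching at the saddle point while H10 would still stay on O10. The proton was expected to move to O4 only past the barrier, once O10 would be oxide-like and O1 a carboxylate oxygen. The forecaster concluded that the path should pass through one transition state but in two parts, oxygen transfer and peroxide cleavage and then the proton relay.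

Now the calculation, with two conventions stated at the outset. Bond orders are Wiberg bond orders in the IAO basis and charges are IAO charges. For what comes next, energies are given in electronic energy at B3LYP-D3(BJ)/def2-SVP in the gas phase, unless something else is named, and a barrier is counted from the complex of the two partners.

Where does the saddle point lie? In the calculation the transition state comes at 14% of the stretch of the path in which the bonds change. On its position, the blind forecast that the transition state would be early holds: judged by how far the bond changes have come, the transition state is early.

How high is it? The path's own level yields a barrier in electronic energy above the complex of the two partners at B3LYP-D3(BJ)/def2-SVP in the gas phase that comes to 10.0 kcal/mol. Beside it stands a barrier in electronic energy above the complex of the two partners at ωB97M-V/def2-TZVP//B3LYP-D3(BJ)/def2-SVP in the gas phase that comes to 18.1 kcal/mol. The blind forecast of 8.0 kcal/mol for the barrier in electronic energy above the complex of the two partners at B3LYP-D3(BJ)/def2-SVP in the gas phase was 2.0 kcal/mol too low, which counts as a hit.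

Then walk along the path. Just past the top, look at the two bonds that O10 shares with C8 and with O1, and at where H10 stands: at 25% of the stretch of the path in which the bonds change the electronic energy at B3LYP-D3(BJ)/def2-SVP in the gas phase is 7.8 kcal/mol above the complex of the two partners, with C8-O10 at 1.94 Å (bond order 0.48), C9-O10 at 2.39 Å (0.14), H10-O4 at 1.78 Å (0.11), O10-H10 at 1.00 Å (0.76), O10-O1 at 1.91 Å (0.38). Two markers locate these changes: O10-O1 reaches half of its change at 20% of the stretch of the path in which the bonds change, and C8-O10 reaches half of its change at 24% of that stretch.

What remains to look at is the proton between O10 and O4, and the ring closure at C9. For the proton, H10-O4 reaches half of its change at 76% of that stretch, and along the path H10-O4 and O10-H10 change together. For the ring, along the path C9-O10 lags behind C8-O10. Near the product end of the stretch the same five bonds can be inspected again: at 98% of the stretch of the path in which the bonds change the electronic energy at B3LYP-D3(BJ)/def2-SVP in the gas phase is 37.5 kcal/mol below the complex of the two partners, with C8-O10 at 1.40 Å (bond order 0.96), C9-O10 at 1.75 Å (0.63), H10-O4 at 1.02 Å (0.66), O10-H10 at 1.54 Å (0.19), O10-O1 at 2.64 Å (0.01).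

Now the sequence. The blind forecast that O10-O1 would change before H10-O4 along the path holds: along the path O10-O1 changes before H10-O4. Concerning the overall shape of the path, the forecast that the path would run in two stages holds: the path runs in two stages through a single transition state, with no minimum between them.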